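The question is how far along its path the saddle point of this step lies, and where that places the step among others of its class.

At the reactant end of the path, with every bond as drawn, the reaction reads `CC(C)[C@@H:7](C1CCC1)[C:4](=O)[N:3]=[N+:5]=[N-:1]>>CC(C)[C@@H:7](C1CCC1)[N:3]=[C:4]=O.[N:5]#[N:1]`. As drawn, from left to right, this step is a Curtius rearrangement.

The reactant `CC(C)[C@H:7]([C:4](=O)[N:3]=[N+:5]=[N-:1])C1CCC1` is an acyl azide. Its carbonyl carbon C4 carries a doubly bonded oxygen and is joined on one side to the azide chain and on the other to the stereocentre C7. The chain runs from N3, which is bonded to C4, through the central N5, which carries the formal positive charge, to the terminal N1, which carries the formal negative charge. N3 bears nothing beyond C4 and N5. C7 bears one hydrogen, an isopropyl group and a cyclobutyl group, and each of the two carbon groups is joined to C7 through a carbon that itself bears a hydrogen. These three substituents stay on C7 from one end of the path to the other. At the product end stand two molecules: the isocyanate `CC(C)[C@H](N=C=O)C1CCC1` and dinitrogen `N#N`.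

One bond forms and two break. C7-C4 breaks, and C7 with its three substituents passes from C4 to N3, where C7-N3 forms. N3-N5 breaks, and this sets N5 and N1 free as dinitrogen. Two further bonds change their order in the same step. C4-N3 rises to a double bond, and C4 ends doubly bonded to both N3 and its oxygen. N5-N1, drawn as a double bond in the azide, ends as the triple bond of dinitrogen. The formal charges on N5 and N1 are gone in the products, where every atom is drawn neutral. Of the atoms that react, C7 is the one that carries the isopropyl and cyclobutyl groups, and C4 keeps its oxygen throughout.

A bond's progress is the share made of its change in Wiberg bond order from end to end of the path; the energies, electronic, in the gas phase, at B3LYP-D3(BJ)/def2-SVP, count from the minimum at the reactant end of the path. This step's barrier is 33.1 kcal/mol and its reaction energy -48.0 kcal/mol. At the saddle point C7-N3 measures 2.21 Å (bond order 0.15), C7-C4 measures 1.60 Å (bond order 0.76) and N3-N5 measures 1.78 Å (bond order 0.50). The 165 steps of its class, computed alike, have a median of 35% for how far the three forming and breaking bonds have come at the saddle point, and eight of ten lie between 33% and 36%; here it is 34% on the mean: this step lies at the lower edge of that span, within a point of its end. Halved at the median of their reaction energies, -47.7 kcal/mol, these steps show a median of 35% at the saddle points of the more downhill half and of 35% in the other half: within a point of each other: in this class the two halves do not part; this step is of the more downhill half. Three classes computed alike, in the order of their median reaction energies, each with that median and with the median of how far the bonds have come at its saddle points: this step's class, 165 steps: -47.7 kcal/mol, 35%; a 1,3-dipolar cycloaddition of an azide to an alkene, 434 steps: -21.0 kcal/mol, 35%; a [1,5]-sigmatropic hydrogen shift, 508 steps: -3.4 kcal/mol, 49%. A next step of this step's class has 2 points to allow for around the class's median: eight of ten or more of its steps keep within that. With the geometries unchanged, a better level, ωB97M-V/def2-TZVP, gives this step a barrier of 25.5 kcal/mol and a reaction energy of -55.6 kcal/mol. At ωB97M-V/def2-TZVP the median reaction energy for this step's class would be about -56 kcal/mol in place of -47.7 kcal/mol.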